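So, colleagues, let us stand at the board and take this slowly. The forecaster saw the two structures, the bonds that change, the level and the medium, and it saw no number of the calculation. We draw what it saw: `C[Si](C)(C)[C:1]#[N+:7][O-:6].C[C:4]#[CH:3]>>C[Si](C)(C)[c:1]1[n:7][o:6][c:4](C)[cH:3]1`. As drawn, from left to right, this step is a 1,3-dipolar cycloaddition of a nitrile oxide to an alkyne. Partner A is `C[Si](C)(C)[C:1]#[N+:7][O-:6]`, which bears C1, O6 and N7, and partner B is `[CH:3]#[C:4]C`, which bears C3 and C4.

Let us read the drawing before anything else. In partner A, C1 carries the trimethylsilyl group and is joined to N7, and N7 is joined to O6. In partner B, C4 carries the methyl group and C3 carries the hydrogen. Two bonds form, C1-C3 and O6-C4, and a five-membered ring closes, with C1, N7, O6, C4 and C3 as its members.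

Now we follow the forecaster. The forecaster mistook C1 for the more nucleophilic end of the dipole, which in a nitrile oxide is the oxygen. It reasoned that C3 would be the more accessible alkyne carbon. It expected C1-C3 to stand shorter than O6-C4 at the saddle point. The forecaster judged partner B to be an unactivated alkyne. It thought the silyl group would leave the frontier orbitals of partner A largely unperturbed. The forecaster inferred its value for the barrier from those two points. It reasoned that the step should release a great deal of energy on the way to the product ring. That should make the transition state early, with both forming bonds still long against their final values.

Now we turn to the calculation. It locates a saddle point with a single imaginary frequency of 481i cm-1, and the path has a single stage. Of the stretching of the two forming bonds in the imaginary mode, C1-C3 makes up 70%.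

How long are the two forming bonds at this point? The optimised structure has C1-C3 at 2.15 Å at the transition state. The forecast of 2.25 Å for C1-C3 was 0.10 Å too long, which counts as a hit. At the oxygen end the structure has O6-C4 at 2.33 Å. The forecast of 2.45 Å for O6-C4 was 0.12 Å too long, which counts as a hit. For scale, we write beside them C1-C3 at 1.44 Å at the product end of the path and O6-C4 at 1.34 Å.

Lengths are one measure, and the bonding is another. For the bonding, bond orders are Wiberg bond orders in the IAO basis and charges are IAO charges, at B3LYP-D3(BJ)/def2-SVP. At the saddle point we find a C1-C3 bond order of 0.32 at the transition state and an O6-C4 bond order of 0.20. Within partner A the structure has an N7-O6 bond order of 1.42 and a C1-N7 bond order of 2.12, and within partner B it has a C3-C4 bond order of 2.56.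

How far have the new bonds come? C1-C3 stands at 26% of its change in bond order, and O6-C4 stands at 18% of its change in bond order. The two forming bonds have made 22% of their change in bond order on average, and the structure has a synchronicity of 0.82 at the transition state. The blind forecast that the transition state would be early holds: the saddle point is early.

Before any energy goes on the board, we fix the ground rules: the level is ωB97M-V/def2-TZVP//B3LYP-D3(BJ)/def2-SVP in the gas phase and the energies are given in electronic energy with zero-point energy, unless something else is named; a barrier is counted from the separated molecules. We write the frontier orbitals up first. The gap from the HOMO of partner A to the LUMO of partner B at B3LYP-D3(BJ)/def2-SVP, 8.3 eV, is larger than the gap from the HOMO of partner B to the LUMO of partner A at B3LYP-D3(BJ)/def2-SVP, 7.3 eV.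

Next we mark the two ends of the step. Across it the calculation gives a -65.6 kcal/mol reaction energy in electronic energy with zero-point energy between the separate, relaxed molecules of the two sides at ωB97M-V/def2-TZVP//B3LYP-D3(BJ)/def2-SVP in the gas phase.

How high is the climb between those ends? Splitting it into its parts, the 21.4 kcal/mol of electronic energy to distort partner A, the 7.5 kcal/mol of electronic energy to distort partner B and the electronic interaction energy of -13.1 kcal/mol between them add up to the barrier of 15.8 kcal/mol in electronic energy above the separated molecules at B3LYP-D3(BJ)/def2-SVP in the gas phase. With the final energies, the climb comes out as a 20.7 kcal/mol barrier in electronic energy with zero-point energy above the separated molecules at ωB97M-V/def2-TZVP//B3LYP-D3(BJ)/def2-SVP in the gas phase. The blind forecast of 14.0 kcal/mol for the barrier in electronic energy with zero-point energy above the separated molecules at ωB97M-V/def2-TZVP//B3LYP-D3(BJ)/def2-SVP in the gas phase was 6.7 kcal/mol too low.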